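What could the forecaster see, and what not? It could see the drawn structures, the list of changing bonds and the question asked; it could see no number of the calculation. The reactant is `[H]/N=C(/C)[C:4](C)([CH:8]=[C:7]=[CH2:9])[CH3:3]`. The products are `[CH3:9][C:7]#[CH:8]` and `[H]/N=C(/C)[C:4](C)=[CH2:3]`. Read off the drawings, C9-H3 forms, C3-H3 breaks and C4-C8 breaks. C4-C3 rises to a double bond. The reacting atoms C3, H3, C9, C7, C8 and C4 close a ring of six atoms at the transition state.

How high should the barrier be? The forecaster reasoned that H3 sits on an unactivated methyl carbon, so that breaking its bond should be costly. It thought that the alkene developing at C4 would come into conjugation with the imine, and that the extra alkyl group would stabilise the partly formed double bond. The forecaster argued that both effects should bring the barrier down against a bare hydrocarbon case. It also expected the change from the cumulated system to a terminal alkyne to supply driving force.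

Where should the atoms stand at the saddle point? The forecaster pictured the carbon-carbon bond at C4 as stretched but still interacting. It expected H3 to lie roughly equally distant from its two carbons. The forecaster judged that delocalisation over the six centres would keep the transition state from looking like the products, and it guessed a central one.

Bond orders (Wiberg, IAO basis) and IAO charges are ours, at B3LYP-D3(BJ)/def2-SVP on the geometries of the RGD1 data set. The saddle point and the energies are that set's own: electronic energies at B3LYP-D3/TZVP in the gas phase, each side as the set optimised it, each molecule on its own. The set assigned the saddle point to this reaction with a trained classifier, and it reports no path followed from it at a DFT level.

What has to be known about the hydrogen is its distance to each carbon. The optimised saddle point has C9-H3 at 1.38 Å at the transition state, and the forecast of 1.40 Å for C9-H3 came out 0.02 Å too long, which counts as a hit. On the other side of the hydrogen stands C3-H3 at 1.39 Å. Set side by side, C9-H3 at the transition state, 1.38 Å, and C3-H3, 1.39 Å, are about the same.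

The next distance to ask about is that of the breaking carbon-carbon bond. The geometry shows C4-C8 at 2.21 Å at the transition state. The forecast of 2.20 Å for C4-C8 came out 0.01 Å too short, which counts as a hit.

A length says how far apart two atoms are; how much bonding remains between them is a separate question. The bond orders show C9-H3 with a bond order of 0.45, C3-H3 with a bond order of 0.46 and C4-C8 with a bond order of 0.35. What of the bonds that only change their order? Here the analysis has C4-C3 with a bond order of 1.38, C7-C8 with a bond order of 2.46 and C9-C7 with a bond order of 1.37.

How far has each forming or breaking bond come, as a share of its own change? For the hydrogen transfer: C9-H3 has made 48% of its change in bond order, and C3-H3 has made 52% of its change in bond order. At the transition state, C3-H3 and C9-H3 are about equally far along. For the carbon-carbon bond, C4-C8 has made 64% of its change in bond order at the transition state. Across all three, on average the three forming and breaking bonds stand at 55% of their change in bond order. As to the look of the saddle point, the blind forecast that the transition state would be central holds: this is a central transition state.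

There remain the energies, and a sceptic asks for all three. From reactant to the two products the calculation finds a reaction energy that comes to 19.7 kcal/mol. For the way back there is a reverse barrier above the separate products that comes to 36.8 kcal/mol. In the forward direction the saddle point stands as a 56.5 kcal/mol barrier above the reactant. On this height, the blind forecast of 46.0 kcal/mol for the barrier came out 10.5 kcal/mol too low.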